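How high is the barrier of this step, and how far does that number differ from one level of theory to the next?

Begin with the ring of atoms in which the bonds change, and find those atoms in the drawn reaction: `c1ccc([N+:4](=[CH2:7])[O-:1])cc1.c1cc(C[C:6]#[CH:3])co1>>c1ccc([N:4]2[CH2:7][CH:3]=[C:6](Cc3ccoc3)[O:1]2)cc1`. At the saddle point, the reacting atoms C7, N4, O1, C6 and C3 form a ring of five atoms. Now read each partner on its own. On the left, N4 bears a phenyl ring and a formal positive charge. It is double-bonded to the methylene carbon C7 and single-bonded to O1, which bears a formal negative charge. In the other partner, C3 and C6 are the two ends of a triple bond: C3 carries one hydrogen, and C6 carries a methylene group joined to the furan ring. Across the drawing, two bonds form, C7-C3 and O1-C6. C7-N4 drops to a single bond, and C3-C6 drops to a double bond.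

As drawn, from left to right, this step is a 1,3-dipolar cycloaddition of a nitrone to an alkyne.

The saddle point and the minima on both sides were optimised at B3LYP-D3(BJ)/def2-SVP, and each further level here is a single point on those structures. So there are two questions to ask. What does the level of the optimisation give for this step, and what number does each further level give for the same saddle point? The setting, unless another is named: electronic energy, B3LYP-D3(BJ)/def2-SVP, the gas phase, with a barrier measured from the separated molecules.

The calculation finds a barrier of 1.6 kcal/mol in electronic energy above the separated molecules at B3LYP-D3(BJ)/def2-SVP in the gas phase. For the whole step, the same level gives a -58.2 kcal/mol reaction energy in electronic energy between the separate, relaxed molecules of the two sides at B3LYP-D3(BJ)/def2-SVP in the gas phase.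

The same saddle point also has a barrier of 11.6 kcal/mol in electronic energy above the complex of the two partners at B3LYP-D3(BJ)/def2-SVP in the gas phase. Counted from the complex of the two partners the barrier in electronic energy at B3LYP-D3(BJ)/def2-SVP in the gas phase is 10.0 kcal/mol higher than counted from the separated molecules. The depth of the complex is no sharp number here: in a double-zeta basis close partners borrow each other's basis functions, and that lowers both the complex and the transition state by a few kcal/mol against the separated molecules.

Now we leave the structures alone and turn to the single points, one level after another. What about the level with the same basis set and another functional? Its answer for the saddle point is a barrier of 4.6 kcal/mol in electronic energy above the separated molecules at ωB97X-D/def2-SVP//B3LYP-D3(BJ)/def2-SVP in the gas phase. From B3LYP-D3(BJ)/def2-SVP to ωB97X-D/def2-SVP//B3LYP-D3(BJ)/def2-SVP the barrier, counted from the separated molecules, rises by 3.0 kcal/mol; both barriers are in electronic energy in the gas phase. For the whole step, this level has a -63.8 kcal/mol reaction energy in electronic energy between the separate, relaxed molecules of the two sides at ωB97X-D/def2-SVP//B3LYP-D3(BJ)/def2-SVP in the gas phase.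

One level remains, and it differs in both functional and basis set. For the saddle point it has a barrier of 7.1 kcal/mol in electronic energy above the separated molecules at ωB97M-V/def2-TZVP//B3LYP-D3(BJ)/def2-SVP in the gas phase. The whole step there comes to a -57.6 kcal/mol reaction energy in electronic energy between the separate, relaxed molecules of the two sides at ωB97M-V/def2-TZVP//B3LYP-D3(BJ)/def2-SVP in the gas phase. From B3LYP-D3(BJ)/def2-SVP to ωB97M-V/def2-TZVP//B3LYP-D3(BJ)/def2-SVP the barrier, counted from the separated molecules, rises by 5.5 kcal/mol; both barriers are in electronic energy in the gas phase.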